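I start from the drawing: `COc1cccc([C:5]#[N+:7][CH2-:8])c1.[CH2:1]=[O:9]>>COc1cccc([C:5]2=[N:7][CH2:8][O:9][CH2:1]2)c1`. On C5 sits an aryl ring, and its methoxy group stands meta to the ring carbon that bears C5. C5 is joined to N7 by a triple bond. N7 carries the formal positive charge. Next to it stands C8, a methylene end with the formal negative charge. The other molecule is small: C1 and O9 joined by a double bond, with two hydrogens on C1 and no other group.

As drawn, from left to right, this step is a 1,3-dipolar cycloaddition of a nitrile ylide to a carbonyl group. Partner A is `[CH2-:8][N+:7]#[C:5]c1cccc(OC)c1`, which bears C5, N7 and C8, and partner B is `[CH2:1]=[O:9]`, which bears C1 and O9.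

Now I read the other side. The product holds a five-membered ring. I walk round it: C5, N7, C8, O9, C1, and back to C5. Two bonds form, C5-C1 and C8-O9. C1-O9 drops to a single bond, and C5-N7 drops to a double bond. No bond breaks in the drawing. C8-N7 is drawn single on both sides, so the drawing leaves it open.

That gives me my questions. How far has each new bond come at the saddle point? What happens to C1-O9 and C8-N7 there? Which partner gives up electrons? What does the bending of each partner cost? How high is the climb, and where does the step end?

Distances go first. The saddle point shows lengths of 2.15 Å for C5-C1 and 2.55 Å for C8-O9 at the transition state. Distances alone leave me short, so I turn to bonding. Bond orders are Wiberg bond orders in the IAO basis and charges are IAO charges, at B3LYP-D3(BJ)/def2-SVP. The bond order of C5-C1 at the transition state, 0.35, is larger than that of C8-O9, 0.14. C5-C1 has covered 28% of the way to its product bond order at the transition state, and C8-O9 has covered 12% of the way to its product bond order. On average the two forming bonds stand at 20% of their change in bond order. So I place the saddle point on the path: the transition state is early. The two existing bonds come next. The same structure carries a C1-O9 bond order of 1.67 at the transition state and a C8-N7 bond order of 1.60.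

Now the electrons. Partner A has given up 0.27 e of charge at the transition state, and partner B has taken up 0.27 e of charge at the transition state. I check one atom. On O9 I read a charge of -0.39 e on O9 at the reactant end of the path, then a charge of -0.48 e on O9 at the transition state.

Energies are next. Energies are given in free energy (harmonic, 1 atm) at ωB97M-V/def2-TZVP//B3LYP-D3(BJ)/def2-SVP in the gas phase and a barrier is counted from the complex of the two partners, unless something else is named. I begin with the bending. The electronic distortion energy of partner A at B3LYP-D3(BJ)/def2-SVP in the gas phase, 7.2 kcal/mol, is larger than that of partner B, 4.2 kcal/mol. Against that cost stands an electronic interaction energy of -16.7 kcal/mol between the two distorted partners at the transition state at B3LYP-D3(BJ)/def2-SVP in the gas phase.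

How high is the climb? The calculation gives a 4.6 kcal/mol barrier at ωB97M-V/def2-TZVP//B3LYP-D3(BJ)/def2-SVP in the gas phase, in free energy (harmonic, 1 atm), above the complex of the two partners.

Where does the step end? For the whole step I arrive at a -53.8 kcal/mol reaction energy at ωB97M-V/def2-TZVP//B3LYP-D3(BJ)/def2-SVP in the gas phase, in free energy (harmonic, 1 atm), between the minima at the two ends of the path.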